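Notes to self on the furan plus aldehyde cycloaddition. The forecaster could see the two drawn reactants, the drawn product and which bonds change. It could see no energy, no distance and no bond order. The step as drawn is `o1[cH:2][cH:4][cH:1][cH:8]1.Fc1ccc([CH:9]=[O:3])cc1>>Fc1ccc([C@H:9]2[C@@H:2]3O[C@@H:8]([CH:1]=[CH:4]3)[O:3]2)cc1`. For names, partner A is `[cH:1]1[cH:4][cH:2]o[cH:8]1`, which bears C1, C2, C4 and C8, and partner B is `[O:3]=[CH:9]c1ccc(F)cc1`, which bears O3 and C9. Reading the structures: C2-C9 forms and C8-O3 forms, so a new ring closes across the two carbons next to the ring oxygen of partner A. In the drawing C4-C1 rises to a double bond, while C2-C4 drops to a single bond, C1-C8 drops to a single bond and C9-O3 drops to a single bond. At the transition state the reacting atoms make a ring of six atoms, in the endo arrangement.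

Now the forecast. The forecaster reasoned that both partners would be reluctant. It thought that partner A would have to give up the stabilisation of its ring as its two end carbons pyramidalise. It reasoned that an aldehyde without an acid to activate it should be a poor two-atom partner. The para fluorine was expected to change the carbonyl group's reactivity only slightly, and the aryl group was expected to dampen its electrophilicity. On the barrier, the forecaster concluded that it should lie above that of activated alkene partners.

For the geometry, the forecaster pictured the carbonyl carbon as the electrophilic end and C2 as the nucleophilic end, so it expected the carbon-carbon contact to be the closer of the two. It argued that the lone pairs on O3 would repel the pi system of partner A, so the carbon-oxygen contact should stay long. The forecaster assumed a reaction energy near zero or slightly negative. It inferred from this, and from the demanding diene, that the transition state should be central.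

On to the calculation, geometry first. The optimised saddle point has C2-C9 at 1.89 Å at the transition state. Concerning this carbon-carbon distance, the forecast of 2.05 Å for C2-C9 came out 0.16 Å too long. The other new contact is C8-O3 at 1.93 Å. The forecast of 2.28 Å for C8-O3 came out 0.35 Å too long.

Next question: how far along is the saddle point? A convention is needed here: by bond order is meant the Wiberg bond order in the IAO basis, by charge the IAO charge, at B3LYP-D3(BJ)/def2-SVP. In these terms C2-C9 has made 63% of its change in bond order at the transition state, and C8-O3 has made 46% of its change in bond order. Also worth keeping: on average the two forming bonds stand at 55% of their change in bond order. As to where that puts the saddle point, the blind forecast that the transition state would be central holds: the saddle point is central.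

Last, how high is it? The convention for energies: barriers are counted from the separated molecules; unless something else is named they are given in electronic energy, in the gas phase, at ωB97M-V/def2-TZVP//B3LYP-D3(BJ)/def2-SVP. It helps to split the climb into parts before quoting it. In that split, the 31.2 kcal/mol of electronic energy to distort partner A, the 19.1 kcal/mol of electronic energy to distort partner B and the electronic interaction energy of -24.5 kcal/mol between them add up to the barrier of 25.8 kcal/mol in electronic energy above the separated molecules at B3LYP-D3(BJ)/def2-SVP in the gas phase. Then the number to remember: the calculation finds a barrier of 26.0 kcal/mol in electronic energy above the separated molecules at ωB97M-V/def2-TZVP//B3LYP-D3(BJ)/def2-SVP in the gas phase. On the height, the blind forecast of 31.0 kcal/mol for the barrier in electronic energy above the separated molecules at ωB97M-V/def2-TZVP//B3LYP-D3(BJ)/def2-SVP in the gas phase came out 5.0 kcal/mol too high.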